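A forecaster handed only the structures would look first for a diene and a dienophile within the one molecule. The step as drawn is `NC(=O)/[C:2](=[CH:6]\CCC[CH:1]=[CH2:8])[CH:3]=[CH2:5]>>NC(=O)[C:2]1=[CH:3][CH2:5][CH2:8][C@@H:1]2CCC[C@H:6]21`. The step drawn here, read from left to right, is an intramolecular Diels-Alder reaction. The four carbons C6, C2, C3 and C5 make up the diene, and the carboxamide group stands on the internal carbon C2. The dienophile is the terminal alkene of C1 and C8, and a chain of three methylene groups links C1 to C6. Two bonds form: C6-C1 and C5-C8. C6-C2, C3-C5 and C1-C8 each drop to a single bond, and C2-C3 rises to a double bond. The product has a five-membered ring fused to a six-membered ring, and the carboxamide group stays on its carbon. The path at issue has a trans ring fusion at its saddle point.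

The forecaster judged the electronic situation to be unactivated. The amide was thought to lower the diene energy only modestly because it stands away from the diene's ends. The forecaster argued that the plain terminal alkene would bring no polarizing group, so no strong matching of the two reacting parts should lower the barrier. The tether should help by holding the reacting ends near each other. The forecaster reasoned that the same short tether would exact a price at the transition state, especially with a trans fusion. It expected the chain to span the diene face at uncomfortable dihedral angles. The forecaster concluded that the barrier should be that of an unactivated thermal reaction.

The geometry was argued from the dienophile. The forecaster reasoned that C6-C1 should be the longer of the two forming bonds because C1 is the more substituted alkene carbon and is tied into the tether. C5-C8 between the two terminal methylene carbons was expected to be the more advanced bond. Both distances should lie in the usual range, and the transition state should stand about midway along the path.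

The calculation can now take these questions one at a time. On the overall course of the step, the path has a single stage, and along the path C5-C8 and C6-C1 change together.

Energies are the next concern, and what follows is electronic energy at ωB97M-V/def2-TZVP on geometries from B3LYP-D3(BJ)/def2-SVP in the gas phase, with each barrier counted from the minimum at the reactant end of the path, wherever nothing else is named. The surrounding medium can be set aside in short order: the barrier, counted from the reactant at its lowest located minimum, moves by 0.6 kcal/mol on the way from the gas phase into the SMD (solvation model based on density) continuum model of toluene, at B3LYP-D3(BJ)/def2-SVP, in electronic energy: the two values count as about the same. For the other solvent, the barrier, counted from the reactant at its lowest located minimum, moves by 1.0 kcal/mol on the way from the gas phase into the SMD (solvation model based on density) continuum model of acetonitrile, at B3LYP-D3(BJ)/def2-SVP, in electronic energy: the two values count as about the same. Across the methods tried, the barrier in electronic energy above the minimum at the reactant end of the path in the gas phase, always with the saddle point and the minima on both sides as optimised at B3LYP-D3(BJ)/def2-SVP, comes to 18.3 kcal/mol at B3LYP-D3(BJ)/def2-SVP, 18.4 kcal/mol at B3LYP-D3(BJ)/6-31G(d), 15.6 kcal/mol at PBE0-D3(BJ)/def2-SVP, 16.7 kcal/mol at PBE0-D3(BJ)/def2-TZVP and 22.8 kcal/mol at ωB97M-V/def2-TZVP. The blind forecast of 27.0 kcal/mol for the barrier in electronic energy above the minimum at the reactant end of the path at ωB97M-V/def2-TZVP//B3LYP-D3(BJ)/def2-SVP in the gas phase lies 4.2 kcal/mol over the calculated value. The step as a whole carries a -39.0 kcal/mol reaction energy at ωB97M-V/def2-TZVP//B3LYP-D3(BJ)/def2-SVP in the gas phase, in electronic energy, between the minima at the two ends of the path.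

The geometry of the saddle point comes next, starting at the tether end of the dienophile. The optimised structure has C6-C1 measuring 2.20 Å at the transition state, set against C6-C1 measuring 1.53 Å at the product end of the path. The blind forecast of 2.32 Å for C6-C1 at the transition state is 0.12 Å longer than the calculated value and counts as a hit. At the terminal carbons the structure has C5-C8 measuring 2.28 Å, set against C5-C8 measuring 1.54 Å at the product end of the path. The blind forecast of 2.17 Å for C5-C8 at the transition state is 0.11 Å shorter than the calculated value and counts as a hit. Side by side, C5-C8 at the transition state, 2.28 Å, is longer than C6-C1, 2.20 Å. The blind forecast that C6-C1 would be the longer of the two forming bonds does not hold.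

Lengths alone leave open how the electrons are shared out, and here the bond orders are of Wiberg's kind, in the IAO basis and the charges are IAO charges, at B3LYP-D3(BJ)/def2-SVP. The two new bonds show C6-C1 with a bond order of 0.36 at the transition state and C5-C8 with a bond order of 0.37. In the bonds of the diene ends and the alkene, the saddle point has C6-C2 with a bond order of 1.42, C3-C5 with a bond order of 1.53 and C1-C8 with a bond order of 1.51. The central link of the diene shows C2-C3 with a bond order of 1.33.

How far have the two new bonds come? C6-C1 has covered 36% of the way to its product bond order, and C5-C8 has covered 36% of the way to its product bond order. On average the two forming bonds stand at 36% of their change in bond order, with a synchronicity of 1.00 at the transition state. There remains the position of the saddle point along the path. The blind forecast that the transition state would be central does not hold: the saddle point is early.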